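The question is how high the barrier of the step `Clc1cccc([C:7]2=[CH:4][C@@H:6]3O[C@H:9]2[CH:2]=[CH:8]3)c1>>Clc1cccc([C:7]#[CH:4])c1.o1[cH:6][cH:8][cH:2][cH:9]1` stands, and which number the words "the barrier" stand for.

On the left, C7 carries the chlorophenyl ring and is double-bonded to C4, which carries one hydrogen. C4 is bonded to the bridgehead C6, and C7 to the bridgehead C9. An oxygen atom bridges C6 and C9, and the other link between them runs through C8 and C2, which are joined by a double bond as drawn. C6-C4 and C9-C7 break, C7-C4 ends as the triple bond of `C#Cc1cccc(Cl)c1`, and C6, C8, C2 and C9 end with the oxygen in the ring of `[cH:2]1[cH:8][cH:6]o[cH:9]1`. In that ring, C6-C8 and C2-C9 rise to a double bond, and C8-C2 drops to a single bond. The step drawn here, read from left to right, is a retro-Diels-Alder loss of an alkyne from a 7-oxanorbornadiene to a furan.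

The forecaster reasoned that the one-atom oxygen bridge would force unfavourable angles at C6 and C9. It reasoned that the furan ring would regain a stabilisation lost in the bicycle. The forecaster expected the conjugation of the alkene with the chlorophenyl ring to persist in the alkyne. These features should make the step comparatively easy. The forecaster argued that two sigma bonds would be traded for two additional pi bonds, which should still leave the step uphill in electronic energy.

What follows is electronic energy at ωB97M-V/def2-TZVP on geometries from B3LYP-D3(BJ)/def2-SVP in the gas phase wherever nothing else is named, with each barrier counted from the reactant at its lowest located minimum. The step has to cross a 41.7 kcal/mol barrier in electronic energy above the reactant at its lowest located minimum at ωB97M-V/def2-TZVP//B3LYP-D3(BJ)/def2-SVP in the gas phase. The blind forecast of 29.0 kcal/mol for the barrier in electronic energy above the reactant at its lowest located minimum at ωB97M-V/def2-TZVP//B3LYP-D3(BJ)/def2-SVP in the gas phase was 12.7 kcal/mol too low.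

Now the kind of energy, starting from this bare electronic figure. Zero-point energy brings a 38.9 kcal/mol barrier in electronic energy with zero-point energy above the reactant at its lowest located minimum at ωB97M-V/def2-TZVP//B3LYP-D3(BJ)/def2-SVP in the gas phase. The enthalpy stands at a 39.5 kcal/mol barrier in enthalpy above the reactant at its lowest located minimum at ωB97M-V/def2-TZVP//B3LYP-D3(BJ)/def2-SVP in the gas phase. The first free energy comes to a 37.6 kcal/mol barrier in free energy (harmonic, 1 atm) above the reactant at its lowest located minimum at ωB97M-V/def2-TZVP//B3LYP-D3(BJ)/def2-SVP in the gas phase. Treating the low modes separately gives a 38.0 kcal/mol barrier in free energy (low modes after Grimme, 1 atm) above the reactant at its lowest located minimum at ωB97M-V/def2-TZVP//B3LYP-D3(BJ)/def2-SVP in the gas phase. A standard state is the reference at which a free energy counts each species: a fixed pressure for a gas, a fixed concentration for a dissolved species. With the other standard state the two come to a 37.6 kcal/mol barrier in free energy (harmonic, 1 M) above the reactant at its lowest located minimum at ωB97M-V/def2-TZVP//B3LYP-D3(BJ)/def2-SVP in the gas phase and a 38.0 kcal/mol barrier in free energy (low modes after Grimme, 1 M) above the reactant at its lowest located minimum at ωB97M-V/def2-TZVP//B3LYP-D3(BJ)/def2-SVP in the gas phase.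

Now the level of theory, on unchanged geometries. With the saddle point and the minima on both sides kept as optimised at B3LYP-D3(BJ)/def2-SVP, the barrier in electronic energy above the reactant at its lowest located minimum in the gas phase comes to 35.2 kcal/mol at B3LYP-D3(BJ)/def2-SVP, 36.4 kcal/mol at B3LYP-D3(BJ)/6-31G(d), 38.0 kcal/mol at M06-2X/6-311+G(d,p), 41.3 kcal/mol at ωB97X-D/def2-TZVP and 41.7 kcal/mol at ωB97M-V/def2-TZVP. Level by level, set against B3LYP-D3(BJ)/def2-SVP, B3LYP-D3(BJ)/6-31G(d)//B3LYP-D3(BJ)/def2-SVP raises the barrier, counted from the reactant at its lowest located minimum, by 1.1 kcal/mol, both in electronic energy in the gas phase. In the same comparison, set against B3LYP-D3(BJ)/def2-SVP, M06-2X/6-311+G(d,p)//B3LYP-D3(BJ)/def2-SVP raises the barrier, counted from the reactant at its lowest located minimum, by 2.8 kcal/mol, both in electronic energy in the gas phase. Likewise, set against B3LYP-D3(BJ)/def2-SVP, ωB97X-D/def2-TZVP//B3LYP-D3(BJ)/def2-SVP raises the barrier, counted from the reactant at its lowest located minimum, by 6.1 kcal/mol, both in electronic energy in the gas phase.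

There remains where the step leads. The path ends at a reaction energy of 9.7 kcal/mol in electronic energy between the minima at the two ends of the path at ωB97M-V/def2-TZVP//B3LYP-D3(BJ)/def2-SVP in the gas phase. The same path has a reaction energy of 6.1 kcal/mol in electronic energy between the minima at the two ends of the path at B3LYP-D3(BJ)/def2-SVP in the gas phase. The products show a reaction energy of 14.4 kcal/mol in electronic energy between the separate, relaxed molecules of the two sides at ωB97M-V/def2-TZVP//B3LYP-D3(BJ)/def2-SVP in the gas phase. The blind forecast of 10.0 kcal/mol for the reaction energy in electronic energy between the separate, relaxed molecules of the two sides at ωB97M-V/def2-TZVP//B3LYP-D3(BJ)/def2-SVP in the gas phase was 4.4 kcal/mol too low.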